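The question is which barrier each of the two ring-opening paths of `O=C1C=C(c2ncco2)[C@@H]1F` has, and what sets their transition states apart.

Both paths start from this one molecule and make the same changes to its bonds. It is a cyclobutenone: a four-membered carbon ring with a carbonyl group, a ring double bond, an oxazole ring on one alkene carbon and a fluorine on the saturated carbon. In the labelled form `O=[C:9]1[CH:1]=[C:2](c2ncco2)[C@@H:3]1F`, C9 is the carbonyl carbon, C1 and C2 share the ring double bond, C2 bears the oxazole ring, and C3, bearing the fluorine and a hydrogen, is bonded to both C2 and C9. C9-C3 breaks, and the ring opens. C9-C1 rises to a double bond, and C9 ends up in a ketene. C2-C3 rises to a double bond, and C1-C2 drops to a single bond. What comes out is an open chain of four carbons, with the ketene at one end, the fluorine at the other and the oxazole ring on C2.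

The list of bonds leaves no fork. The fork lies in the arrangement around the new double bond between C2 and C3: C2 carries the oxazole ring and C1, C3 carries the fluorine and a hydrogen, and the fluorine can end up on either side. Each arrangement gives a path its name. The Z-alkene path is `O=[C:9]1[CH:1]=[C:2](c2ncco2)[C@@H:3]1F>>O=[C:9]=[CH:1]/[C:2](c1ncco1)=[CH:3]/F`, and the E-alkene path is `O=[C:9]1[CH:1]=[C:2](c2ncco2)[C@@H:3]1F>>O=[C:9]=[CH:1]/[C:2](c1ncco1)=[CH:3]\F`.

Progress along each path can be read from the bonds, and by bond order is meant the Wiberg bond order in the IAO basis, at B3LYP-D3(BJ)/def2-SVP. Two products from one reactant leave three things open. How far has C9-C3 travelled at each transition state? How high does each barrier stand? Do the two products differ in energy?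

Take the breaking bond at each saddle point in turn: C9-C3 has covered 57% of the way to its product bond order at the Z-alkene transition state, and C9-C3 has covered 58% of the way to its product bond order at the E-alkene transition state. As for where the saddle points lie, the transition state is central in both paths.

Now the heights. Energies are given in electronic energy at ωB97M-V/def2-TZVP//B3LYP-D3(BJ)/def2-SVP in the gas phase, unless something else is named, and a barrier is counted from the reactant at its lowest located minimum. With both saddle points placed on this common scale, from the Z-alkene path to the E-alkene path the barrier in electronic energy above the reactant at its lowest located minimum at ωB97M-V/def2-TZVP//B3LYP-D3(BJ)/def2-SVP in the gas phase goes up by 10.6 kcal/mol, from 26.0 kcal/mol to 36.6 kcal/mol. The Z-alkene path is favoured over the E-alkene path, of the paths computed.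

What sets the two transition states apart? Does the breaking bond separate them? The share of its change in bond order that C9-C3 has made at the Z-alkene transition state, 57%, and that at the E-alkene transition state, 58%, are about the same.

The next question concerns the two products, which differ in the arrangement around the new double bond alone. How do their energies compare? The reaction energy in electronic energy between the separate, relaxed molecules of the two sides at ωB97M-V/def2-TZVP//B3LYP-D3(BJ)/def2-SVP in the gas phase on the E-alkene path, -4.5 kcal/mol, is lower than that on the Z-alkene path, 0.2 kcal/mol.

The optimised geometries carry energies of their own, and there the barrier in electronic energy above the reactant at its lowest located minimum at B3LYP-D3(BJ)/def2-SVP in the gas phase on the Z-alkene path, 22.3 kcal/mol, is lower than that on the E-alkene path, 33.0 kcal/mol.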